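Question: which bonds have to be made in `C[C:8](C)=[N:7]C[CH:3]=[O:2]>>C[C:8]1(C)[O:2][CH:3]2C[N:7]21`, what barrier does the step have, and what does its class allow for on a next step? A class here gathers steps in which the same bonds change; in this step a carbon-nitrogen bond forms, a carbon-oxygen bond forms, a carbon-nitrogen double bond becomes a single bond and a carbon-oxygen double bond becomes a single bond; its fellow members are steps that start from one molecule, from two public data sets, recomputed here. For the class it counts which bonds change and which of them share an atom, nothing else in the molecule; no member has more than 8 non-hydrogen atoms.

C3-N7 and C8-O2 are the two bonds that form, each joining an atom of one double bond of the reactant to an atom of the other. C3-O2 drops to a single bond, and C8-N7 drops to a single bond. The reactant is an open chain with an imine at one end and an aldehyde at the other. C8 is the imine carbon and bears two methyl groups. N7 is the imine nitrogen, and a methylene group is the one carbon between it and C3. C3 is the aldehyde carbon and bears one hydrogen, and O2 is the aldehyde oxygen. At the saddle point the reacting atoms C3, O2, C8 and N7 form a ring of four atoms. The product has two rings that share the C3-N7 bond: a three-membered ring of C3, N7 and the methylene carbon, and a four-membered ring of C3, O2, C8 and N7. C3 now bears O2, N7, the methylene carbon and its hydrogen, and C8 bears O2, N7 and its two methyl groups.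

On geometries from B3LYP-D3(BJ)/def2-SVP throughout: electronic energies in the gas phase, with barriers from the minimum at the reactant end of the path. 60.8 kcal/mol at B3LYP-D3(BJ)/def2-SVP, 58.5 kcal/mol at ωB97M-V/def2-TZVP: this step's barrier moves by -2.3 kcal/mol between the two. Eight of ten of the 36 steps of its class computed alike show a move between -8.3 kcal/mol and -3.0 kcal/mol, with a median of -4.5 kcal/mol: this step lies over the upper end of that span. The barrier at B3LYP-D3(BJ)/def2-SVP with the class's median added came within 3.8 kcal/mol of the barrier at ωB97M-V/def2-TZVP in eight of ten or more of these steps: allow for as much on a next step of the class. This step's own barriers, 60.8 kcal/mol at B3LYP-D3(BJ)/def2-SVP and 58.5 kcal/mol at ωB97M-V/def2-TZVP, differ by 2.3 kcal/mol; once the median is added the distance is 2.2 kcal/mol (the sum: 56.3 kcal/mol): within the allowance; the allowance is the greater distance from the median to an end of the span, so a step past the end nearer the median may still lie within it. The 36 steps counted include this step.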